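`C[C:5]#[CH:8].C[CH2:9][CH3:1]`

Six atoms make up the ring at the saddle point: C5 and C8 of the alkyne, C9 and C1 of the alkane, and the two hydrogens H9 and H1 that pass between them. The whole step is `C[C:5]#[CH:8].C[CH2:9][CH3:1]>>C[CH:5]=[CH2:8].C[CH:9]=[CH2:1]`. Propyne, `C#CC`, meets propane, `CCC`, and two molecules of propene, `C=CC`, leave.

Reading the drawn structures is enough to see what must happen. H1 sits on the methyl end C1 of propane, and H9 sits on its neighbour C9. C1-H1 breaks and C9-H9 breaks. On the alkyne side C5-H1 forms and C8-H9 forms. With both hydrogens gone, C9-C1 rises to a double bond. The triple bond C5-C8, having taken up a hydrogen at each end, is a double bond in the product. Two bonds break, two bonds form, and all of it is written as one step through that ring.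

A transfer of two hydrogens from a plain alkane to an alkyne is a thing a synthetic chemist rarely draws. How high is the barrier for it? And how far does the answer depend on the level at which the energy is taken? The saddle point and the minima on both sides were optimised at B3LYP-D3(BJ)/def2-SVP, and every other level is a single point on those structures.

Before any energy, the convention: what follows is electronic energy at B3LYP-D3(BJ)/def2-SVP in the gas phase wherever nothing else is named, with each barrier counted from the separated molecules. For the climb to the saddle point the calculation finds a 40.7 kcal/mol barrier in electronic energy above the separated molecules at B3LYP-D3(BJ)/def2-SVP in the gas phase. From one side of the equation to the other it is a reaction energy of -11.6 kcal/mol in electronic energy between the separate, relaxed molecules of the two sides at B3LYP-D3(BJ)/def2-SVP in the gas phase.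

Now the other levels, one after another. With the same basis set comes a 45.1 kcal/mol barrier in electronic energy above the separated molecules at B3LYP/def2-SVP//B3LYP-D3(BJ)/def2-SVP in the gas phase; set against B3LYP-D3(BJ)/def2-SVP, B3LYP/def2-SVP//B3LYP-D3(BJ)/def2-SVP raises the barrier, counted from the separated molecules, by 4.4 kcal/mol, both in electronic energy in the gas phase. The reaction energy there is a reaction energy of -11.3 kcal/mol in electronic energy between the separate, relaxed molecules of the two sides at B3LYP/def2-SVP//B3LYP-D3(BJ)/def2-SVP in the gas phase.

The next level yields a 50.0 kcal/mol barrier in electronic energy above the separated molecules at M06-2X/def2-TZVP//B3LYP-D3(BJ)/def2-SVP in the gas phase, and set against B3LYP-D3(BJ)/def2-SVP, M06-2X/def2-TZVP//B3LYP-D3(BJ)/def2-SVP raises the barrier, counted from the separated molecules, by 9.3 kcal/mol, both in electronic energy in the gas phase. For the two sides of the equation this is a reaction energy of -8.7 kcal/mol in electronic energy between the separate, relaxed molecules of the two sides at M06-2X/def2-TZVP//B3LYP-D3(BJ)/def2-SVP in the gas phase.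

The remaining level has a 49.9 kcal/mol barrier in electronic energy above the separated molecules at ωB97M-V/def2-TZVP//B3LYP-D3(BJ)/def2-SVP in the gas phase, alongside a reaction energy of -10.0 kcal/mol in electronic energy between the separate, relaxed molecules of the two sides at ωB97M-V/def2-TZVP//B3LYP-D3(BJ)/def2-SVP in the gas phase. As for the shift, set against B3LYP-D3(BJ)/def2-SVP, ωB97M-V/def2-TZVP//B3LYP-D3(BJ)/def2-SVP raises the barrier, counted from the separated molecules, by 9.2 kcal/mol, both in electronic energy in the gas phase.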